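Start at the reactant end of the path, with every bond still as drawn on the left: `C[c:3]1[n:8][n:2][cH:7][n:1][n:11]1.CC(=O)[C:9](C)=[CH2:5]>>CC(=O)[C@:9]1(C)[C@@:3]2(C)[N:8]=[N:2][C@H:7]([N:1]=[N:11]2)[CH2:5]1`. As drawn, from left to right, this step is a Diels-Alder reaction of an azine with an alkene.

The azine is `C[c:3]1[n:8][n:2][cH:7][n:1][n:11]1`, a ring of six atoms running C3, N8, N2, C7, N1, N11 and back to C3. Four of those atoms are nitrogens and two are carbons. The nitrogens sit in two neighbouring pairs, N8 beside N2 and N1 beside N11, and these pairs separate C3 from C7 on either way round the ring. C3 carries a methyl group. C7 carries a hydrogen.

The alkene is `[CH2:5]=[C:9](C)C(C)=O`, a ketone whose carbonyl carbon is bonded directly to one end of a carbon-carbon double bond. That double bond joins C9 and C5. C9 carries a methyl group and an acetyl group. C5 is a methylene end with two hydrogens and no other group.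

The methyl-bearing ring carbon C3 pairs with C9, the alkene carbon that holds the methyl and acetyl groups, and C3-C9 forms. The hydrogen-bearing ring carbon C7 pairs with the methylene end C5, and C7-C5 forms. Those are the two new bonds. The alkene bond C9-C5 drops to a single bond. In the ring, C3-N8 drops to a single bond, C3-N11 drops to a single bond, N2-C7 drops to a single bond and N1-C7 drops to a single bond. Meanwhile N8-N2 rises to a double bond and N11-N1 rises to a double bond. Every atom stays bonded to its drawn neighbours, in the ring and in the alkene.

The product is `CC(=O)[C@@:9]1(C)[CH2:5][C@H:7]2[N:1]=[N:11][C@:3]1(C)[N:8]=[N:2]2`, a bicycle in which C3 and C7 are linked by three bridges of two atoms each: N8 and N2, N11 and N1, C9 and C5. C3 and C9 are now neighbours, and neither carries a hydrogen. C3 keeps its methyl group, C9 keeps its methyl and acetyl groups, C7 keeps its hydrogen, and C5 is a methylene group between C9 and C7.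

At B3LYP-D3(BJ)/def2-SVP in the gas phase: electronic energies, counted from the complex of the two partners; a bond's progress is the share made of its change in Wiberg bond order between the path's two ends. 18.4 kcal/mol is the barrier, -6.2 kcal/mol the reaction energy. At the saddle point C3-C9 measures 2.41 Å (bond order 0.25) and C7-C5 measures 1.95 Å (bond order 0.49). At the saddle point the two forming bonds have come 40% of their way on the mean; its class, 210 steps computed alike, has a median of 42%, with eight of ten from 39% to 44%: this step lies at the lower edge of that span, within a point of its end. Halved at the median of their reaction energies, -7.0 kcal/mol, these steps show a median of 41% at the saddle points of the more downhill half and of 43% in the other half: in this class the bonds have come less far at the saddle points of the more downhill steps; this step is of the less downhill half. Three classes, computed alike and ordered by their median reaction energies, each with that median and, behind it, the median of how far the bonds have come at its saddle points: 258 steps of the kind a 1,3-dipolar cycloaddition of an azomethine ylide to an alkene: -43.0 kcal/mol, 27%; 32 steps of the kind a cycloreversion of a primary ozonide to a carbonyl oxide and a carbonyl compound: -10.1 kcal/mol, 54%; this step's own class, 210 steps: -7.0 kcal/mol, 42%. Within 3 points of the median of this step's class: there lie eight of ten or more of its steps, and so much a next step of the class has to allow for; less far the more downhill that next step is. For steps of this kind the more reliable ωB97M-V/def2-TZVP puts the reaction energy about 6 kcal/mol lower than B3LYP-D3(BJ)/def2-SVP does, which would make it about -12 kcal/mol for this step. At ωB97M-V/def2-TZVP the median reaction energy for this step's class would be about -13 kcal/mol in place of -7.0 kcal/mol. At ωB97M-V/def2-TZVP the median reaction energy for the cycloreversion of a primary ozonide to a carbonyl oxide and a carbonyl compound would be about -4 kcal/mol in place of -10.1 kcal/mol.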